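A: Start from the drawn reactant, `[CH2:5]=[CH:9][O:3][C@H:4]([CH:2]=[CH2:7])c1ccc(C#N)cc1`. C4 is the crowded centre of the map: it bears the aryl ring with the cyano group at the opposite ring position, the ether oxygen O3, and the vinyl group made of C2 and C7. O3 in turn carries a second vinyl group, C9 and C5.

B: So two terminal methylene carbons, C5 and C7, stand at the ends of a chain running C5, C9, O3, C4, C2, C7. What does the product ask of that chain?

A: The product is `N#Cc1ccc(/[CH:4]=[CH:2]/[CH2:7][CH2:5][CH:9]=[O:3])cc1`. C5-C7 forms and O3-C4 breaks. C9-O3 rises to a double bond, giving the aldehyde, and C4-C2 rises to a double bond next to the aryl ring. C5-C9 drops to a single bond, and C2-C7 drops to a single bond as well.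

B: And the shape at the saddle point?

A: There the reacting atoms form a ring of six atoms, in a boat shape. The saddle point and the minima on both sides were optimised at B3LYP-D3(BJ)/def2-SVP; the other levels are single points on those geometries.

B: Then my questions are these. How high is the barrier, and by how much does the number differ when another level is put on the same geometries? State the convention before any energy.

A: Here it is: what follows is electronic energy at B3LYP-D3(BJ)/def2-SVP in the gas phase wherever nothing else is named, with each barrier counted from the reactant at its lowest located minimum.

B: Shifts before barriers, please, taking the levels one by one.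

A: For the step just described, set against B3LYP-D3(BJ)/def2-SVP, PBE0-D3(BJ)/def2-SVP//B3LYP-D3(BJ)/def2-SVP raises the barrier, counted from the reactant at its lowest located minimum, by 4.3 kcal/mol, both in electronic energy in the gas phase.

B: And the remaining level?

A: For the same saddle point, set against B3LYP-D3(BJ)/def2-SVP, ωB97X-D/def2-SVP//B3LYP-D3(BJ)/def2-SVP raises the barrier, counted from the reactant at its lowest located minimum, by 9.0 kcal/mol, both in electronic energy in the gas phase.

B: Now the barriers themselves, in that order of levels.

A: For this boat-shaped saddle point, on the geometries optimised at B3LYP-D3(BJ)/def2-SVP, the saddle point's and those of the minima on both sides, the barrier in electronic energy above the reactant at its lowest located minimum in the gas phase comes to 27.7 kcal/mol at B3LYP-D3(BJ)/def2-SVP, 31.9 kcal/mol at PBE0-D3(BJ)/def2-SVP and 36.7 kcal/mol at ωB97X-D/def2-SVP.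

B: That leaves the energy between the two sides. What does the geometry's own level say?

A: The calculation gives a reaction energy in electronic energy between the separate, relaxed molecules of the two sides at B3LYP-D3(BJ)/def2-SVP in the gas phase that comes to -22.1 kcal/mol.

B: And the two single-point levels?

A: The next level yields a reaction energy in electronic energy between the separate, relaxed molecules of the two sides at PBE0-D3(BJ)/def2-SVP//B3LYP-D3(BJ)/def2-SVP in the gas phase that comes to -23.3 kcal/mol.

B: The last one?

A: It comes out as a reaction energy in electronic energy between the separate, relaxed molecules of the two sides at ωB97X-D/def2-SVP//B3LYP-D3(BJ)/def2-SVP in the gas phase that comes to -22.5 kcal/mol.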